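A: Here is the step: `FC(F)(F)[C:1]([C@@H:9](F)[CH2:8][CH:7]=[CH2:3])=[CH2:5]>>FC(F)(F)/[C:1](=[CH:9]/F)[CH2:5][CH2:3][CH:7]=[CH2:8]`. C1 carries the trifluoromethyl group, and its neighbour C9 carries a fluorine atom. C5 and C3 are the methylene ends of the two double bonds, and C8 is the methylene link between C9 and C7.

B: Which bonds have to change?

A: C3-C5 forms and C8-C9 breaks. C7-C8 rises to a double bond and C9-C1 rises to a double bond; C3-C7 drops to a single bond and C1-C5 drops to a single bond. In the product C9 keeps its fluorine atom and C1 keeps the trifluoromethyl group.

A: As drawn, from left to right, this step is a Cope rearrangement.

B: Where do the geometries come from?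

A: The saddle point and the minima on both sides were optimised at B3LYP-D3(BJ)/def2-SVP. At the saddle point the reacting atoms form a ring of six atoms, a boat. Every other level is a single point on those geometries.

B: Two questions are open, then. How high is the barrier at the geometry's own level, and what do the single points give for the same structures?

A: The setting, unless another is named: electronic energy, B3LYP-D3(BJ)/def2-SVP, the gas phase, with a barrier measured from the reactant at its lowest located minimum. The step faces a 39.1 kcal/mol barrier in electronic energy above the reactant at its lowest located minimum at B3LYP-D3(BJ)/def2-SVP in the gas phase. The first single point gives it a 43.8 kcal/mol barrier in electronic energy above the reactant at its lowest located minimum at M06-2X/6-31G(d)//B3LYP-D3(BJ)/def2-SVP in the gas phase. The second single point gives it a 44.1 kcal/mol barrier in electronic energy above the reactant at its lowest located minimum at M06-2X/def2-TZVP//B3LYP-D3(BJ)/def2-SVP in the gas phase.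

B: Now the reaction energies.

A: The optimised structures give a reaction energy of -0.4 kcal/mol in electronic energy between the reactant and the product, each at its lowest located minimum at B3LYP-D3(BJ)/def2-SVP in the gas phase. The first single point returns a reaction energy of 0.2 kcal/mol in electronic energy between the reactant and the product, each at its lowest located minimum at M06-2X/6-31G(d)//B3LYP-D3(BJ)/def2-SVP in the gas phase. The second returns a reaction energy of 0.6 kcal/mol in electronic energy between the reactant and the product, each at its lowest located minimum at M06-2X/def2-TZVP//B3LYP-D3(BJ)/def2-SVP in the gas phase.

B: How far do the barriers differ from the geometry's own level, in the same order?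

A: From B3LYP-D3(BJ)/def2-SVP to M06-2X/6-31G(d)//B3LYP-D3(BJ)/def2-SVP the barrier, counted from the reactant at its lowest located minimum, rises by 4.7 kcal/mol; both barriers are in electronic energy in the gas phase. Next, from B3LYP-D3(BJ)/def2-SVP to M06-2X/def2-TZVP//B3LYP-D3(BJ)/def2-SVP the barrier, counted from the reactant at its lowest located minimum, rises by 5.0 kcal/mol; both barriers are in electronic energy in the gas phase.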